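Bonds to make and break, read off `C[C@H:4]1[CH:6]=[C:7](c2ccco2)[CH2:3][C:2](=O)[O:1]1>>C/[CH:4]=[CH:6]\[C:7](c1ccco1)=[CH2:3].O=[C:2]=[O:1]`: C3-C2 and C4-O1 break. As drawn, from left to right, this step is a retro-hetero-Diels-Alder loss of carbon dioxide from a 3,6-dihydro-2-pyranone to a diene. The reactant `C[C@H:4]1[CH:6]=[C:7](c2ccco2)[CH2:3][C:2](=O)[O:1]1` is a six-membered lactone, its ring running O1, C2, C3, C7, C6, C4. C2 is the carbonyl carbon and carries the exocyclic oxygen; C3 is a methylene between C2 and C7. C7 bears a furyl group and is doubly bonded to C6, which carries one hydrogen. C4 carries a methyl group and one hydrogen, is bonded to the ring oxygen O1, and is the one stereocentre. With C3-C2 and C4-O1 gone, the ring opens into two molecules. C3-C7 rises to a double bond, C6-C4 rises to a double bond, and C7-C6 drops to a single bond. The diene `[CH2:3]=[C:7](/[CH:6]=[CH:4]\C)c1ccco1` has a terminal methylene at C3, the furyl group on C7 and the methyl group on C4, with the methyl group and C7 cis across the C6-C4 double bond. O1-C2 rises to a double bond, and C2 leaves with both oxygens as carbon dioxide `O=C=O`. Each barrier stands above the reactant at its lowest located minimum; every structure stays as optimised in the gas phase; a solvent model changes the energy alone; one level serves throughout, B3LYP-D3(BJ)/def2-SVP, and the energies are electronic. From a conductor-like polarizable continuum model of acetonitrile to the SMD (solvation model based on density) continuum model of acetonitrile this step's barrier goes from 35.6 kcal/mol to 36.7 kcal/mol; the shift with the change of model is +1.1 kcal/mol. In the class as counted, 493 steps, the barrier shifts by a median of +0.7 kcal/mol, in eight of ten steps by +0.3 kcal/mol to +1.1 kcal/mol; this step belongs to those counted and lies at the upper edge of that span. Should a further step of the class come up, the barrier in the conductor-like model of acetonitrile plus 0.7 kcal/mol serves as the estimate of the one in the SMD model of acetonitrile, plus or minus 0.4 kcal/mol, the farthest that the span runs from its median; the margin speaks of the shift alone and leaves open whether either model is right; with 0.4 kcal/mol of margin on 0.7 kcal/mol, eight cases of ten share the sign of the shift, while its size runs from +0.3 kcal/mol to +1.1 kcal/mol. Taking this step as the case, 35.6 kcal/mol plus 0.7 kcal/mol is 36.3 kcal/mol; the barrier computed in the SMD model of acetonitrile is 36.7 kcal/mol; the two lie 0.4 kcal/mol apart, inside the margin; the barrier in the conductor-like model of acetonitrile, left as it is, lies 1.1 kcal/mol from the value computed in the SMD model of acetonitrile. On the same geometries the more reliable ωB97M-V/def2-TZVP puts this step's gas-phase barrier 7.3 kcal/mol higher than B3LYP-D3(BJ)/def2-SVP does.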